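`COC(=O)[C@]1(OC(C)=O)C[C@@H:7]2[CH:8]=[N:9][C@@:1]1(C)[N:5]=[N:4]2`

C1 carries a methyl group and C7 a single hydrogen, and these two carbons are the bridgeheads of the bicyclic reactant `COC(=O)[C@]1(OC(C)=O)C[C@@H:7]2[CH:8]=[N:9][C@@:1]1(C)[N:5]=[N:4]2`. Next to C1 stands a quaternary ring carbon that bears a methyl ester group and an acetoxy group. Next to C7 stands a methylene group, which links C7 to that quaternary carbon. C8 carries one hydrogen, and N9 carries no substituent. Three bridges of two atoms each join the bridgeheads: the doubly bonded nitrogens N5 and N4, the doubly bonded pair C8 and N9, and the carbon pair made up of the methylene group and the quaternary carbon. Any two of these bridges close a ring of six atoms with the bridgeheads.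

Two bonds break in this step, C1-N5 and N4-C7, and these cut the nitrogen bridge out of the bicycle at both of its ends. N5-N4 rises to a triple bond, and the two nitrogens leave as dinitrogen, `N#N`. In the bridge that remains, C1-N9 rises to a double bond, C8-N9 drops to a single bond, and C7-C8 rises to a double bond.

The organic product is the dihydropyridine `COC(=O)[C@]1(OC(C)=O)C[CH:7]=[CH:8][N:9]=[C:1]1C`. It holds one ring of six atoms. Round this ring the sequence runs N9, C1, the quaternary carbon, the methylene group, C7, C8, and back to N9. The methyl group stays on C1, which is now an imine carbon bonded doubly to N9. The methyl ester group and the acetoxy group stay on the quaternary carbon, next to C1. The methylene group still joins that carbon to C7. C7 and C8 each keep one hydrogen and now form the ring's carbon-carbon double bond. C1 and C7 are stereocentres in the reactant, and the quaternary carbon is the one stereocentre of the product.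

40 reactions that we have computed ourselves make up a card of this reaction's class: each, as drawn, a retro-Diels-Alder loss of dinitrogen from the bicyclic adduct of an azine and an alkene, each with a path that joins its two ends; all of them start from the adduct of a 1,2,4-triazine and a 1,1-disubstituted alkene. A barrier counts from the minimum at the reactant end of the path; all energies are electronic, at ωB97M-V/def2-TZVP//B3LYP-D3(BJ)/def2-SVP in the gas phase. The card's median barrier is 10.2 kcal/mol, and eight of ten of its barriers lie between 9.3 kcal/mol and 11.2 kcal/mol. The card's test on itself: each member is left out in turn and given the median of the others; the mean absolute error is 0.7 kcal/mol, and 100% of the estimates lie within two kcal/mol. The card's estimate for this reaction, made without it, comes to 10.3 kcal/mol. The barrier from the calculation itself is 9.8 kcal/mol. Among the card's barriers this one lies inside the span that holds eight of ten. The estimate came out 0.5 kcal/mol too high, a miss about as large as the card's mean error of 0.7 kcal/mol. At the saddle point, for C1-N5 eight of ten of the card's reactions have 1.80 Å to 1.87 Å, the card estimates 1.82 Å, and the calculation gives 1.82 Å; for N4-C7 eight of ten of the card's reactions have 1.77 Å to 1.84 Å, the card estimates 1.82 Å, and the calculation gives 1.82 Å. Judged by how far the bond changes have come, the transition state is early.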